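`c1ccc([S@@:5]([CH2:7][CH:4]=[CH2:8])=[O:1])cc1`

The bond C8-O1 has to be made and the bond C7-S5 has to be broken in `c1ccc([S@@:5]([CH2:7][CH:4]=[CH2:8])=[O:1])cc1>>c1ccc([S:5][O:1][CH2:8][CH:4]=[CH2:7])cc1`: which atoms take part, what stands at each of them, and what barrier does the calculation give for the step? The step drawn here, read from left to right, is a [2,3]-sigmatropic rearrangement of an allylic sulfoxide or selenoxide (the Mislow-Evans type).

The reactant `[CH2:8]=[CH:4][CH2:7][S@@:5](=[O:1])c1ccccc1` is allyl phenyl sulfoxide. Its sulfur, S5, carries three groups as drawn: the phenyl ring, the oxygen O1 through a double bond, and the allyl chain through C7. The drawing marks S5 as a stereocentre with a specified configuration. O1 is terminal and bears nothing but S5. The chain runs from C7, a methylene group, to C4, which bears one hydrogen, and on to C8, a methylene end joined to C4 by a double bond. These three carbons carry no substituent beyond their hydrogens. The phenyl ring is a six-membered ring of carbon atoms with no further group on it, and none of its bonds is among those that change.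

Five atoms react: S5, O1, C8, C4 and C7. In the reactant, O1 and C8 are linked through S5, C7 and C4, so they stand four bonds apart. At the saddle point, the reacting atoms form a ring of five atoms.

In the product `[CH2:7]=[CH:4][CH2:8][O:1][S:5]c1ccccc1`, the new bond C8-O1 ties the chain to oxygen, and O1 now bears S5 and C8. C7-S5 breaks, leaving S5 with the phenyl ring and O1, and the drawing marks no stereocentre there. S5-O1 drops to a single bond, C8-C4 drops to a single bond, and C4-C7 rises to a double bond, with C7 now the methylene end.

Barriers from the reactant at its lowest located minimum, in electronic energy, in the gas phase, on geometries optimised at B3LYP-D3(BJ)/def2-SVP. 12.0 kcal/mol at B3LYP/def2-SVP, 11.6 kcal/mol at B3LYP-D3(BJ)/def2-SVP: this step's barrier moves by -0.4 kcal/mol between the two. Its class, 63 steps computed alike, has a median of -0.8 kcal/mol for that change, with eight of ten from -1.4 kcal/mol to 0.0 kcal/mol: this step lies inside that span. Add the class's median to a barrier at B3LYP/def2-SVP: in eight of ten or more of these steps the sum lay within 0.8 kcal/mol of the barrier at B3LYP-D3(BJ)/def2-SVP; on a next step of the class allow for as much. On this step itself 12.0 kcal/mol with the median added gives 11.2 kcal/mol, 0.4 kcal/mol from the 11.6 kcal/mol at B3LYP-D3(BJ)/def2-SVP: within that allowance; with nothing added the two barriers lie 0.4 kcal/mol apart; this step is itself among the 63 steps counted. B3LYP-D3(BJ)/def2-SVP puts this step's barrier too low: on the same geometries ωB97M-V/def2-TZVP gives 24.0 kcal/mol.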